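The ring of atoms in which the bonds change belongs to the saddle point of the step `C[C:6](=[O:3])[N:5](C)[CH:4](C)C>>C/[C:6]([O:3][CH:4](C)C)=[N:5]\C`, and it holds four atoms: C4, N5, C6 and O3. In this step a carbon-oxygen bond forms, a carbon-nitrogen bond breaks, a carbon-nitrogen single bond becomes a double bond and a carbon-oxygen double bond becomes a single bond; the steps of its class, steps that start from one molecule, taken from two public data sets and computed anew, all share this pattern of bonds between the same elements. In the steps of one class the same bonds change and the same ones share an atom; the members have at most 10 non-hydrogen atoms. The reactant is a neutral tertiary amide. Its carbonyl carbon C6 bears a methyl group, the doubly bonded oxygen O3 and the nitrogen N5. N5 carries three carbon substituents: C6, a methyl group and C4. C4 is the methine carbon of an isopropyl group, with one hydrogen and two methyl groups. O3 is terminal, bonded to C6 alone. The four reacting atoms form the open chain O3, C6, N5, C4 in the reactant, with O3 and C4 at its two ends. C4-O3 forms between these end atoms, and C4-N5 breaks. N5-C6 rises to a double bond, and C6-O3 drops to a single bond. The product is a neutral imidate ester, in which O3 now bears the isopropyl group and N5 is an imine nitrogen with a methyl group as its one substituent. The two barriers are taken from the minimum at the reactant end of the path; one level serves throughout, B3LYP-D3(BJ)/def2-SVP in the gas phase, for geometries and harmonic frequencies too; in this class one molecule passes through the saddle point. The energy that vibrations keep at absolute zero, the zero-point energy, differs between starting point and saddle point: that difference is added to the electronic barrier. -3.1 kcal/mol: that is the correction of this step, whose barrier is 65.2 kcal/mol in electronic energy and 62.1 kcal/mol with zero-point energy. In the 111 steps counted for this class the median correction is -2.5 kcal/mol, four in five from -2.8 kcal/mol to -1.6 kcal/mol; this step's correction lies under that range. With only the electronic barrier of a further step in hand: take off 2.5 kcal/mol, keep 0.9 kcal/mol as margin; at least four of five counted steps lay inside. Applied here the rule yields 62.7 kcal/mol, the calculation 62.1 kcal/mol; that leaves 0.6 kcal/mol, which is inside the margin; the margin is the greater distance from the median to an end of the range, so a step past the end nearer the median may still fall inside it.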